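Notes to self on this cycloaddition. Start from what is drawn. The diene is `CC(=O)O[C:1]([CH:2]=[CH2:7])=[CH2:9]`: C1 carries the acetoxy group through its oxygen, C9 and C7 are the two methylene ends, and C2 bears only a hydrogen. The other partner is `O=C/[CH:3]=[CH:6]/Cl`: C3 sits next to the aldehyde group, C6 carries the chlorine, and the two groups are trans across the double bond. The product is `CC(=O)O[C:1]1=[CH:2][CH2:7][C@H:6](Cl)[C@@H:3](C=O)[CH2:9]1`, a six-membered carbocycle.

Reading the bonds off the drawings: C7-C6 forms and C9-C3 forms. C7-C2 drops to a single bond, C1-C9 drops to a single bond, C6-C3 drops to a single bond. C2-C1 rises to a double bond, and the acetoxy group ends up on that new alkene. In the ring as drawn, the chlorine on C6 and the aldehyde group on C3 are neighbours.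

At the saddle point the reacting atoms form a ring of six atoms, the approach is endo, and the diene is s-cis. The saddle point and the minima on both sides were optimised at B3LYP-D3(BJ)/def2-SVP; each other level below is a single point on those geometries.

How high is the barrier, and how does the number differ from level to level? Convention for everything that comes now: energies are given in electronic energy at B3LYP-D3(BJ)/def2-SVP in the gas phase, unless something else is named, and a barrier is counted from the separated molecules.

The geometry's own level yields a barrier of 9.1 kcal/mol in electronic energy above the separated molecules at B3LYP-D3(BJ)/def2-SVP in the gas phase. For the whole step it yields a reaction energy of -48.4 kcal/mol in electronic energy between the separate, relaxed molecules of the two sides at B3LYP-D3(BJ)/def2-SVP in the gas phase.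

What does a change of basis set alone do? On the same geometries the calculation finds a barrier of 8.6 kcal/mol in electronic energy above the separated molecules at B3LYP-D3(BJ)/6-31G(d)//B3LYP-D3(BJ)/def2-SVP in the gas phase. As for the shift, going from B3LYP-D3(BJ)/def2-SVP to B3LYP-D3(BJ)/6-31G(d)//B3LYP-D3(BJ)/def2-SVP, in electronic energy in the gas phase, moves the barrier, counted from the separated molecules, by 0.5 kcal/mol, which counts as about the same.

Next entry in the same family: a barrier of 20.3 kcal/mol in electronic energy above the separated molecules at B3LYP/6-31G(d)//B3LYP-D3(BJ)/def2-SVP in the gas phase. Here going from B3LYP-D3(BJ)/def2-SVP to B3LYP/6-31G(d)//B3LYP-D3(BJ)/def2-SVP, in electronic energy in the gas phase, raises the barrier, counted from the separated molecules, by 11.2 kcal/mol. The step itself comes out with a reaction energy of -39.0 kcal/mol in electronic energy between the separate, relaxed molecules of the two sides at B3LYP/6-31G(d)//B3LYP-D3(BJ)/def2-SVP in the gas phase.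

Then the second family of levels. I note a barrier of 7.5 kcal/mol in electronic energy above the separated molecules at PBE0-D3(BJ)/def2-SVP//B3LYP-D3(BJ)/def2-SVP in the gas phase. Against the starting level, going from B3LYP-D3(BJ)/def2-SVP to PBE0-D3(BJ)/def2-SVP//B3LYP-D3(BJ)/def2-SVP, in electronic energy in the gas phase, lowers the barrier, counted from the separated molecules, by 1.6 kcal/mol.

Now the third family, two basis sets in turn. With the first of them, going from B3LYP-D3(BJ)/def2-SVP to ωB97X-D/6-311+G(d,p)//B3LYP-D3(BJ)/def2-SVP, in electronic energy in the gas phase, raises the barrier, counted from the separated molecules, by 7.1 kcal/mol. With the second, going from B3LYP-D3(BJ)/def2-SVP to ωB97X-D/def2-TZVP//B3LYP-D3(BJ)/def2-SVP, in electronic energy in the gas phase, raises the barrier, counted from the separated molecules, by 9.3 kcal/mol.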